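On seeing `O=[N:4][NH:7][CH2:3][NH2:9]`, the forecaster thought of a shift of the nitroso group along a backbone of nitrogen, carbon and nitrogen. The drawn structures fix the changes. N4 leaves N7 and is taken up by the terminal amino nitrogen N9. The backbone comes apart at C3, giving `[NH:7]=[CH2:3]` and `O=[N:4][NH2:9]`. The reacting atoms N4, N7, C3 and N9 make up a ring of four atoms at the transition state.

How high should the barrier be? The forecaster reasoned that the small ring would force the lone pair of N9 to approach N4 at a poor angle. It reasoned further that the amino lone pair of N7 would spread into the nitroso group, so that the N7-N4 link should cost a good deal to break. Against this, the forecaster argued that N4 should take up electrons readily and that N9 would bring a free lone pair. This character of the attack was expected to relieve the cost of the four-centre arrangement only in part.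

Where should the transition state lie? The forecaster reasoned that a sigma bond between carbon and nitrogen would be traded for a pi bond, with no compensation in the two fragments. It reasoned that the saddle point should then look like the products. N7-N4 was expected to be long there, and N9-N4 was expected to be the tighter contact of the two.

Now to the optimised geometry, beginning with the bond that forms. At the far end, in the nitrosamine fragment, the calculation has an N9-N4 distance of 1.32 Å at the product end of the path. At the saddle point it finds an N9-N4 distance of 1.85 Å at the transition state. On this contact, the forecast of 1.85 Å for N9-N4 came out exactly right, which counts as a hit.

The next question is the link between the nitroso group and its old partner. The starting structure has an N7-N4 distance of 1.32 Å at the reactant end of the path. The stretched ring shows an N7-N4 distance of 2.12 Å at the transition state. The forecast of 1.95 Å for N7-N4 came out 0.17 Å too short.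

The third side of the ring is the bond from C3 to the amino nitrogen. It begins with a C3-N9 distance of 1.45 Å at the reactant end of the path and reaches a C3-N9 distance of 1.92 Å at the transition state.

How far has each bond come in electronic terms? A convention is needed here: charges are IAO charges and bond orders are Wiberg bond orders in the IAO basis, at B3LYP-D3(BJ)/def2-SVP. By this count, N9-N4 has made 48% of its change in bond order at the transition state, and C3-N9 has made 58% of its change in bond order. For the old nitroso link, N7-N4 has made 76% of its change in bond order. The remaining side of the ring carries a bond order of 1.50 for C3-N7. Over the whole ring, on average the three forming and breaking bonds stand at 61% of their change in bond order. As to the placement of the saddle point, the blind forecast that the transition state would be late holds: the transition state is late.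

What is left is the height of the climb. For the energies, what follows is electronic energy at ωB97M-V/def2-TZVP on geometries from B3LYP-D3(BJ)/def2-SVP in the gas phase wherever nothing else is named, with each barrier counted from the minimum at the reactant end of the path. The two fragments lie at a reaction energy of 18.3 kcal/mol in electronic energy between the minima at the two ends of the path at ωB97M-V/def2-TZVP//B3LYP-D3(BJ)/def2-SVP in the gas phase. The saddle point stands for a 71.9 kcal/mol barrier in electronic energy above the minimum at the reactant end of the path at ωB97M-V/def2-TZVP//B3LYP-D3(BJ)/def2-SVP in the gas phase. Against that number, the blind forecast of 38.0 kcal/mol for the barrier in electronic energy above the minimum at the reactant end of the path at ωB97M-V/def2-TZVP//B3LYP-D3(BJ)/def2-SVP in the gas phase came out 33.9 kcal/mol too low.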